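Which bonds change in the rearrangement `C/[CH:7]=[CH:4]\[CH2:2][O:9]/[CH:8]=[CH:3]/c1cccc(C(F)(F)F)c1>>C[C@H:7]([CH:4]=[CH2:2])[C@@H:3](c1cccc(C(F)(F)F)c1)[CH:8]=[O:9]`, and how high is the barrier for that change?

The bond to be made is C3-C7, and the bond to be broken is O9-C2. C3 is the vinyl carbon that carries the aryl group, whose trifluoromethyl group stands meta to the point of attachment. C7 is the alkene carbon that carries the methyl group. O9 is the ether oxygen, and C2 is the methylene carbon that joins it to the alkene. Read along the chain, the atoms run C7, C4, C2, O9, C8, C3: six atoms, with a double bond at each end. O9-C2, the bond in the middle of this chain, breaks, and C3-C7 forms between its two ends.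

The other bonds of the chain follow from counting valences. C7 takes a new bond to C3, so C4-C7 drops to a single bond. C4 is then short of a bond and C2 no longer has O9, so C2-C4 rises to a double bond, and C2 becomes the methylene end of a terminal alkene. In the same way, C3 takes the new bond to C7, so C3-C8 drops to a single bond. C8 is then short of a bond and O9 no longer has C2, so C8-O9 rises to a double bond, and C8 becomes the carbon of an aldehyde.

The reactant is drawn with the methyl group and C2 cis across C4-C7, and with O9 and the aryl group trans across C3-C8. In the product, C3 and C7 are adjacent stereocentres. No bond of the aryl ring or of the trifluoromethyl group is among those that change.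

At the saddle point the reacting atoms C2, C4, C7, C3, C8 and O9 form a ring of six atoms, a chair.

Each number in a solvent rests on single points at the gas-phase geometries, in electronic energy at B3LYP-D3(BJ)/def2-SVP, and is set against the gas phase; the barrier is counted from the minimum at the reactant end of the path; up to 0.5 kcal/mol counts as about the same. The calculation gives a barrier of 24.2 kcal/mol in the gas phase. For acetonitrile, the conductor-like model lowers the barrier by 0.8 kcal/mol; SMD raises it by 0.1 kcal/mol: the second counts as about the same as in the gas phase. For toluene, the conductor-like model lowers the barrier by 0.4 kcal/mol; SMD raises it by 0.4 kcal/mol: both count as about the same as in the gas phase. In the conductor-like model the barrier comes out about the same in acetonitrile and in toluene: 0.4 kcal/mol apart. By charge is meant the IAO charge. The labelled atoms are C2, C3, C4, C7, C8 and O9 as drawn: at them C3-C7 forms, O9-C2 breaks, C3-C8 drops to a single bond, C4-C7 drops to a single bond, C2-C4 rises to a double bond and C8-O9 rises to a double bond. At the transition state the labelled atoms bear 0.18 e more charge, signs aside, than at the reactant end of the path. Of every 100 steps computed alike whose labelled atoms bear over 0.10 e more charge, signs aside, at the transition state, acetonitrile in the conductor-like model lowers the barrier in 64, leaves it about the same in 20 and raises it in 16: this step is one of the 64 with the lower barrier; in SMD acetonitrile leaves this step's barrier about the same.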